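`N[C:6](N)=[NH+:1][CH-:4]N.C[CH2:8]C`

C4-C8 forms, C6-H8 forms and C8-H8 breaks in this reaction: `N[C:6](N)=[NH+:1][CH-:4]N.C[CH2:8]C>>C[CH:8](C)[CH:4](N)[NH:1][CH:6](N)N`. In this step a carbon-carbon bond forms, a carbon-hydrogen bond forms, a carbon-hydrogen bond breaks and a carbon-nitrogen double bond becomes a single bond; the steps of its class, steps that start from two molecules, taken from a public data set and computed anew, all share this pattern of bonds between the same elements. The sorting looks at the changing bonds and at which of them share an atom, at nothing beyond in the molecules; the members hold up to 10 non-hydrogen atoms.

Two molecules go in. One is a small, overall neutral molecule that carries two formal charges. Its C6 bears two amino groups and a double bond to N1. N1 bears one hydrogen and the positive charge, and it is joined to C4. C4 bears one hydrogen, an amino group and the negative charge. The other molecule is propane, and its reacting atom is the middle carbon, C8, which bears two methyl groups and two hydrogens, one of them H8. In the step, the new carbon-carbon bond joins the middle carbon of propane to the carbon with the negative charge. H8 passes from C8 to C6. C6-N1 drops to a single bond. At the saddle point the reacting atoms form a ring of five atoms: C4, N1, C6, H8 and C8. What is new in the product is an isopropyl group on C4, a hydrogen on C6 and an uncharged N1 between those two carbons, with no formal charge left anywhere.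

Geometries from B3LYP-D3(BJ)/def2-SVP; on them electronic energies in the gas phase, barriers from the separated molecules. At M06-2X/def2-TZVP this step's barrier is 28.4 kcal/mol, at ωB97M-V/def2-TZVP 26.7 kcal/mol: a move by -1.7 kcal/mol. For that change the class's median is -1.2 kcal/mol over 78 steps computed alike; eight of ten lie between -1.8 kcal/mol and -0.5 kcal/mol; this step lies inside that span. What carries over to a next step computed alike is the barrier at M06-2X/def2-TZVP plus the class's median, with an allowance of 0.7 kcal/mol, as an estimate of the barrier at ωB97M-V/def2-TZVP: of the steps counted, eight of ten or more bear that out. Taken as it is, this step's barrier at M06-2X/def2-TZVP misses the one at ωB97M-V/def2-TZVP by 1.7 kcal/mol; the class's median added gives a sum of 27.2 kcal/mol, 0.5 kcal/mol away: within the allowance. This step is one of the 78 steps counted.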